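Formic acid, with a hydrogen, a hydroxyl group and a doubly bonded oxygen on one carbon, meets the geminal diol of butanone, with two hydroxyl groups, a methyl group and an ethyl group on one carbon: `O[CH:3]=[O:9].CC[C:8](O)([OH:7])[CH3:5]>>CC[C:8](O)=[O:7].O[CH:3]([OH:9])[CH3:5]`. The class of this step gathers steps that start from two molecules, drawn from a public data set and recomputed alike, in each of which, as here, a carbon-carbon bond forms, a hydrogen-oxygen bond forms, a carbon-carbon bond breaks, a hydrogen-oxygen bond breaks, a carbon-oxygen single bond becomes a double bond and a carbon-oxygen double bond becomes a single bond. Membership goes by the changing bonds and by which of them share an atom, not by what else the molecules bear; the largest member has 10 non-hydrogen atoms. In formic acid the reacting carbon is C3, which carries a hydrogen and a hydroxyl group besides its double bond to O9. In the diol the reacting carbon is C8, which carries an ethyl group and a hydroxyl group besides O7 and the methyl carbon C5. H7 is the hydrogen of the hydroxyl group at O7. The methyl group passes from C8 to C3: C5-C8 breaks and C3-C5 forms. H7 passes from O7 to O9: H7-O7 breaks and O9-H7 forms. In the same step C8-O7 rises to a double bond and C3-O9 drops to a single bond. At the saddle point the reacting atoms C3, C5, C8, O7, H7 and O9 form a ring of six atoms. The product C3 is the carbon of the geminal diol of acetaldehyde, bearing the new methyl group, a hydrogen and two hydroxyl groups, one of them O9 with the former H7. C8 is now the carboxylic carbon of propanoic acid. Both barriers are electronic energies in the gas phase, counted from the separated molecules, on geometries from B3LYP-D3(BJ)/def2-SVP. At B3LYP/def2-SVP this step's barrier is 66.7 kcal/mol, at B3LYP-D3(BJ)/def2-SVP 60.6 kcal/mol: a move by -6.1 kcal/mol. Eight of ten of the 119 steps of its class computed alike show a move between -8.1 kcal/mol and -5.0 kcal/mol, with a median of -6.4 kcal/mol: this step lies inside that span. An estimate for a next step of the class computed alike: its barrier at B3LYP/def2-SVP and the class's median on top, 1.7 kcal/mol either way, for the barrier at B3LYP-D3(BJ)/def2-SVP; eight of ten or more of the counted steps bear that out. Taken as it is, this step's barrier at B3LYP/def2-SVP misses the one at B3LYP-D3(BJ)/def2-SVP by 6.1 kcal/mol; once the median is added the distance is 0.3 kcal/mol (the sum: 60.3 kcal/mol): within the allowance. The 119 steps counted include this step.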